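Two bonds have to break and one has to form. In `O[C@H:2]([C:3]#[CH:6])[CH:1]=[O:4]` the aldehyde carbon C1 carries H1 and is joined to C2, the carbon that bears the hydroxyl group and the alkyne. C2-C1 breaks and C1-H1 breaks, while C6-H1 forms at the terminal alkyne carbon. What leaves is `[C-]#[O+]`, and what remains is `C=C=CO`.

What becomes of the bonds between these sites? C3-C6 is drawn triple in the reactant and drops to a double bond in the product. C2-C3 is drawn single and rises to a double bond. C1-O4 is drawn double in the aldehyde and triple in the departing fragment. The whole change reads `O[C@H:2]([C:3]#[CH:6])[CH:1]=[O:4]>>[O+:4]#[C-:1].O[CH:2]=[C:3]=[CH2:6]`.

How are the reacting atoms arranged at the saddle point? H1 travels from C1 to C6, and C1, C2, C3 and C6 are linked in a chain, so these five atoms close a ring at the transition state. O4 stands outside that ring, and with it the C1-O4 bond.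

Where do the geometries come from? The saddle point and the minima on both sides of it were optimised at B3LYP-D3(BJ)/def2-SVP in the gas phase. Every other level enters as a single point on those same structures.

Before any energy is named, the convention: what follows is electronic energy at B3LYP-D3(BJ)/def2-SVP in the gas phase wherever nothing else is named, with each barrier counted from the minimum at the reactant end of the path.

How high is the barrier at the geometry's own level? For the passage of H1 with release of the small fragment, the calculation finds a barrier in electronic energy above the minimum at the reactant end of the path at B3LYP-D3(BJ)/def2-SVP in the gas phase that comes to 41.2 kcal/mol.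

What does the same hybrid give once its dispersion term is left out? The single points yield a barrier in electronic energy above the minimum at the reactant end of the path at B3LYP/def2-SVP//B3LYP-D3(BJ)/def2-SVP in the gas phase that comes to 41.8 kcal/mol. As for the part of that term, at B3LYP-D3(BJ)/def2-SVP, in electronic energy, the D3(BJ) dispersion term moves the barrier, counted from the minimum at the reactant end of the path, by 0.6 kcal/mol, which counts as about the same.

What do the two levels with the triple-zeta basis set give? One of them returns a barrier in electronic energy above the minimum at the reactant end of the path at M06-2X/def2-TZVP//B3LYP-D3(BJ)/def2-SVP in the gas phase that comes to 46.0 kcal/mol. The other returns a barrier in electronic energy above the minimum at the reactant end of the path at ωB97M-V/def2-TZVP//B3LYP-D3(BJ)/def2-SVP in the gas phase that comes to 45.7 kcal/mol.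

Where does the product end of the path lie relative to the reactant end? The optimised minima give a -3.4 kcal/mol reaction energy in electronic energy between the minima at the two ends of the path at B3LYP-D3(BJ)/def2-SVP in the gas phase. With the dispersion term left out there is a -3.8 kcal/mol reaction energy in electronic energy between the minima at the two ends of the path at B3LYP/def2-SVP//B3LYP-D3(BJ)/def2-SVP in the gas phase. The remaining two levels give a -4.0 kcal/mol reaction energy in electronic energy between the minima at the two ends of the path at M06-2X/def2-TZVP//B3LYP-D3(BJ)/def2-SVP in the gas phase and a -4.9 kcal/mol reaction energy in electronic energy between the minima at the two ends of the path at ωB97M-V/def2-TZVP//B3LYP-D3(BJ)/def2-SVP in the gas phase.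

How far does each of these two barriers stand from that of the geometry's own level? Set against B3LYP-D3(BJ)/def2-SVP, M06-2X/def2-TZVP//B3LYP-D3(BJ)/def2-SVP raises the barrier, counted from the minimum at the reactant end of the path, by 4.8 kcal/mol, both in electronic energy in the gas phase. Set against B3LYP-D3(BJ)/def2-SVP, ωB97M-V/def2-TZVP//B3LYP-D3(BJ)/def2-SVP raises the barrier, counted from the minimum at the reactant end of the path, by 4.5 kcal/mol, both in electronic energy in the gas phase.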